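The bonds to be made in `Fc1ccc(/[CH:2]=[S+:8]/[O-:6])cc1.C[C:3]#[C:7]Br>>C[C:3]1=[C:7](Br)[C@H:2](c2ccc(F)cc2)[S:8][O:6]1` are C2-C7 and O6-C3; no bond is drawn as broken. As drawn, from left to right, this step is a 1,3-dipolar cycloaddition of a sulfine (a thiocarbonyl oxide) to an alkyne. This sulfine has two forms, and this step starts from the one with the larger group on carbon across from the oxygen; its barrier and reaction energy count from that form alone. The sulfine `[O-:6]/[S+:8]=[CH:2]/c1ccc(F)cc1` has C2 as its carbon, which bears one hydrogen and a para-fluorophenyl group and is double-bonded to S8. S8 carries the formal positive charge and is singly bonded to O6, which carries the formal negative charge. The alkyne `C[C:3]#[C:7]Br` has a triple bond between C3 and C7, with a methyl group on C3 and a bromine atom on C7. C2-C7 forms between the sulfine carbon and the bromine-bearing end of the alkyne, and O6-C3 forms between the sulfine oxygen and the methyl-bearing end. The product `C[C:3]1=[C:7](Br)[C@H:2](c2ccc(F)cc2)[S:8][O:6]1` contains a five-membered ring of C2, S8, O6, C3 and C7. C2-S8 drops to a single bond, and C7-C3 stands as a double bond in the ring. Neither S8 nor O6 carries a formal charge there, and C2 is a stereocentre drawn with one configuration. Nothing was optimised in a solvent model: the gas-phase geometries are kept, and the energy in such a model is computed on them as they are; barriers are heights above the separated molecules; all barriers rest on electronic energies from B3LYP-D3(BJ)/def2-SVP. From the gas phase to a conductor-like polarizable continuum model of acetonitrile this step's barrier goes from 8.2 kcal/mol to 11.5 kcal/mol: a change of +3.3 kcal/mol. With 695 steps of this class counted, the median shift of the barrier is +3.1 kcal/mol; eight of ten lie between +1.5 kcal/mol and +4.2 kcal/mol; this step, itself counted, lies within that span. When a further step of the class is taken up, the barrier in the gas phase plus 3.1 kcal/mol serves as the estimate of the one in the conductor-like model of acetonitrile, plus or minus 1.6 kcal/mol, the farthest that the span runs from its median; that margin is on the change of medium alone; at 1.6 kcal/mol the margin is over half of the median's 3.1 kcal/mol: the rule says which way the barrier shifts rather than how far. For the step at hand, 8.2 kcal/mol plus 3.1 kcal/mol gives 11.3 kcal/mol; in the conductor-like model of acetonitrile the calculation finds 11.5 kcal/mol, so that 0.2 kcal/mol lies between the two, inside the margin; the barrier in the gas phase, left as it is, lies 3.3 kcal/mol from the value computed in the conductor-like model of acetonitrile. A basis as small as def2-SVP describes oxidised sulfur poorly. B3LYP-D3(BJ)/def2-SVP puts this step's gas-phase barrier too low: on the same geometries ωB97M-V/def2-TZVP gives 17.6 kcal/mol.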